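`CC[C:7](=[O:4])/[C:5](c1cccnc1)=[C:2](/C)[O:9][SiH3:8]`

The carbon C5 carries a six-membered ring with one nitrogen atom and is bonded to two other chain carbons, C7 and C2. One ring carbon separates the ring's point of attachment from the ring nitrogen. C7 bears an ethyl group and is a ketone carbon, doubly bonded to O4. C2 bears a methyl group and is singly bonded to O9, which carries the silyl group, a silicon Si8 with three hydrogens. C5 and C2 share a carbon-carbon double bond, so the reactant is an enol silyl ether with a ketone group on C5. The reaction as drawn is `CC[C:7](=[O:4])/[C:5](c1cccnc1)=[C:2](/C)[O:9][SiH3:8]>>CC/[C:7]([O:4][SiH3:8])=[C:5](\c1cccnc1)[C:2](C)=[O:9]`. Across the C5-C2 double bond, the drawn geometry places C7 and O9 on the same side, and the two oxygens are linked through the chain O4, C7, C5, C2, O9. The silyl group is the one unit that changes its point of attachment: it stands on O9 in the reactant and on O4 in the product. One silicon-oxygen bond forms and one breaks, and each of the four bonds of the chain changes its order. O4-C7 drops to a single bond, C7-C5 rises to a double bond, C5-C2 drops to a single bond, and C2-O9 rises to a double bond. The ketone group now stands at C2, beside its methyl group, and the enol silyl ether stands at C7, beside its ethyl group. The two ends of the chain carry different alkyl groups, so the product is an isomer of the reactant and a different molecule. As drawn, O4 and C2 stand on the same side of the C7-C5 double bond in the product. The nitrogen-bearing ring stays on C5, and none of its bonds changes. Neither structure bears a formal charge.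

No structure was relaxed in a solvent: each number there rests on single points at the gas-phase geometries and is set against the gas phase; energies are electronic, at B3LYP-D3(BJ)/def2-SVP, the barrier counted from the minimum at the reactant end of the path; 0.5 kcal/mol or less counts as about the same. In the calculation, the transfer of Si8 from O9 to O4 has a barrier of 3.8 kcal/mol in the gas phase. In the conductor-like model acetonitrile lowers the barrier by 1.3 kcal/mol and toluene lowers it by 0.7 kcal/mol. In SMD acetonitrile lowers the barrier by 1.5 kcal/mol and toluene lowers it by 0.6 kcal/mol. The conductor-like model and SMD lie within 0.5 kcal/mol of each other in the barrier, for each solvent. Charges are IAO charges. The labelled atoms are, as drawn, the silicon Si8, the oxygens O4 and O9, and the chain carbons C7, C5 and C2; at these atoms O4-Si8 forms, O9-Si8 breaks, C7-C5 and C2-O9 rise to double bonds, and O4-C7 and C5-C2 drop to single bonds. Signs aside, the labelled atoms bear about as much charge at the transition state as at the reactant end of the path. In every 100 steps computed alike whose labelled atoms bear about as much charge, signs aside, at the transition state, acetonitrile in the conductor-like model lowers the barrier in 46, raises it in 18 and leaves it about the same in 36: this step belongs to the 46 with the lower barrier; in SMD acetonitrile lowers this step's barrier.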